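Methanol, `[CH3:3][OH:4]`, carries on its carbon C3 three hydrogens and the oxygen O4, and O4 carries one hydrogen, H4. Of the three hydrogens on C3, one is named H3. The other molecule, `CC(C)([CH:6]=[O:9])c1ncco1`, is an aldehyde: its carbonyl carbon C6 bears one hydrogen and a double bond to O9, and its remaining neighbour is a quaternary carbon. That quaternary carbon holds two methyl groups and a five-membered oxazole ring, attached through the ring carbon that stands between the ring nitrogen and the ring oxygen. Both molecules are neutral as drawn. The reaction as drawn is `[CH3:3][OH:4].CC(C)(c1ncco1)[CH:6]=[O:9]>>[CH2:3]=[O:4].CC(C)(c1ncco1)[CH2:6][OH:9]`. As drawn, from left to right, this step is an uncatalysed transfer of two hydrogens from an alcohol to a carbonyl group.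

Two bonds break and two form, all of them bonds to hydrogen. H3 passes from C3 to C6: H3-C3 breaks and H3-C6 forms. H4 passes from O4 to O9: O4-H4 breaks and H4-O9 forms. Two further bonds change their order between the same atoms: C3-O4 rises to a double bond, and C6-O9 drops to a single bond. The two unnamed hydrogens on C3 stay in place, as does the hydrogen already on C6. The two methyl groups and the oxazole ring carry no changed bond. New on the product side are formaldehyde, `[CH2:3]=[O:4]`, whose C3 now bears two hydrogens and a double bond to O4, and the primary alcohol `CC(C)([CH2:6][OH:9])c1ncco1`, whose C6 now bears two hydrogens, the former H3 among them, and whose O9 now bears the former H4.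

Barriers from the separated molecules, in electronic energy, in the gas phase, on geometries optimised at B3LYP-D3(BJ)/def2-SVP. This step's barrier is 26.4 kcal/mol at M06-2X/def2-TZVP and 27.9 kcal/mol at ωB97M-V/def2-TZVP: it moves by +1.5 kcal/mol. Eight of ten of the 92 steps of its class computed alike show a move between +0.9 kcal/mol and +1.6 kcal/mol, with a median of +1.3 kcal/mol: this step lies inside that span. The barrier at M06-2X/def2-TZVP with the class's median added came within 0.4 kcal/mol of the barrier at ωB97M-V/def2-TZVP in eight of ten or more of these steps: allow for as much on a next step of the class. On this step itself 26.4 kcal/mol with the median added gives 27.7 kcal/mol, 0.2 kcal/mol from the 27.9 kcal/mol at ωB97M-V/def2-TZVP: within that allowance; without the median added the miss is 1.5 kcal/mol; this step is one of the 92 steps counted.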